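In `CC(C)(C)[C:4]#[N+:6][CH2-:9].CO[C:7]#[CH:1]>>CO[C:7]1=[CH:1][CH2:9][N:6]=[C:4]1C(C)(C)C`, the bonds to be made are C4-C7 and C9-C1, and no bond has to be broken. The step drawn here, read from left to right, is a 1,3-dipolar cycloaddition of a nitrile ylide to an alkyne.

What does the ylide bring to the step? C4 carries a tert-butyl group and is triple-bonded to N6, which has the formal positive charge. N6 is also joined to C9, a methylene carbon with the formal negative charge.

What does the alkyne bring? Its triple bond joins C7 and C1. C7 carries a methoxy group through oxygen, and C1 carries one hydrogen.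

What is new in the product? C4-C7 and C9-C1 close a five-membered ring of C4, C7, C1, C9 and N6, and both formal charges are gone. C7-C1 is now a double bond, and C4 is double-bonded to N6. C4 bears the tert-butyl group, C7 the methoxy group, C1 its hydrogen, and C9 two hydrogens.

Gas phase, electronic energies, barriers from the separated molecules; the geometries come from B3LYP-D3(BJ)/def2-SVP. At B3LYP-D3(BJ)/def2-SVP this step's barrier is 2.6 kcal/mol, at B3LYP-D3(BJ)/def2-TZVP 4.9 kcal/mol: a move by +2.3 kcal/mol. Computed alike, 415 steps of its class show a median move of +1.6 kcal/mol; the middle eight tenths reach from +1.3 kcal/mol to +2.2 kcal/mol: this step lies over the upper end of that span. The B3LYP-D3(BJ)/def2-TZVP barrier of a next step computed alike is estimated from its B3LYP-D3(BJ)/def2-SVP barrier by adding the class's median, and 0.6 kcal/mol is the allowance: no fewer than eight of ten counted steps lay within the allowance. This step's own barriers, 2.6 kcal/mol at B3LYP-D3(BJ)/def2-SVP and 4.9 kcal/mol at B3LYP-D3(BJ)/def2-TZVP, differ by 2.3 kcal/mol; the sum with the median, 4.2 kcal/mol, is 0.7 kcal/mol off, outside the allowance. This step is one of the 415 steps counted.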